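`O=[C:6]1[CH2:4][CH:3]=[CH:7][C@H:1](C2CCCC2)[O:2]1>>O=[C:6]=[O:2].C1CCC(/[CH:1]=[CH:7]/[CH:3]=[CH2:4])C1`

`COC(=O)c1ccc([C@H:1]2[CH:7]=[CH:3][CH2:4][C:6](=O)[O:2]2)cc1>>COC(=O)c1ccc(/[CH:1]=[CH:7]/[CH:3]=[CH2:4])cc1.O=[C:6]=[O:2]`

The two reactions drawn here belong to one class: read from left to right, each is a retro-hetero-Diels-Alder loss of carbon dioxide from a 3,6-dihydro-2-pyranone to a diene.

The two structures differ at one spot, the group on C1. In the cyclopentyl member that group is a saturated carbon ring; in the 4-(methoxycarbonyl)phenyl member it is a benzene ring with a methyl ester opposite the point of attachment. Everything else in the two starting molecules is the same. Each is a six-membered ring holding one oxygen. Walking round it from C1, one meets O2, then C6, which carries the carbonyl oxygen, then the methylene carbon C4, then C3 and C7, joined by the ring's double bond, and so back to C1. In both members the same two bonds break: C4-C6 and C1-O2. No new bond joins atoms that were apart. Within the pieces that remain, C3-C7 drops to a single bond, C4-C3 rises to a double bond, C7-C1 rises to a double bond, and O2-C6 rises to a double bond. The changed group sits directly on C1, an atom that loses a bond in this reaction. The ester of the 4-(methoxycarbonyl)phenyl member lies across the benzene ring from C1. C6, O2 and the carbonyl oxygen leave as carbon dioxide. The four carbons C1, C7, C3 and C4 make up the diene, with a methylene end at C4 and the changed group still on C1.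

For either member a barrier is the height above the reactant at its lowest located minimum; which barrier is the lower is said only for gaps over 1.0 kcal/mol; the level B3LYP-D3(BJ)/def2-SVP and the gas phase hold for every barrier here; both kinds of energy are asked on one set of geometries, optimised at B3LYP-D3(BJ)/def2-SVP, with the harmonic frequencies from there; a zero-point-corrected energy holds the electronic energy and the zero-point energy of the harmonic vibrations.

In electronic energy, the cyclopentyl member has a barrier of 36.9 kcal/mol and the 4-(methoxycarbonyl)phenyl member one of 31.4 kcal/mol: the two lie 5.5 kcal/mol apart, and the 4-(methoxycarbonyl)phenyl member has the lower barrier.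

In the zero-point-corrected energy one finds a barrier of 34.3 kcal/mol for the cyclopentyl member and of 29.2 kcal/mol for the 4-(methoxycarbonyl)phenyl member: the 4-(methoxycarbonyl)phenyl member has the lower one, by 5.1 kcal/mol.

The cyclopentyl member's barrier moves by -2.6 kcal/mol from electronic energy to the zero-point-corrected energy, the 4-(methoxycarbonyl)phenyl member's by -2.2 kcal/mol; with its sign, as the 4-(methoxycarbonyl)phenyl member's barrier less the cyclopentyl member's, the gap reads -5.5 kcal/mol and then -5.1 kcal/mol: a move of 0.4 kcal/mol.

For the 387 pairs counted in this class, which 306 reactions make up, a barrier's move has a median size of 2.5 kcal/mol, a gap's move one of 0.1 kcal/mol, and eight of ten gaps move by no more than 0.4 kcal/mol; 267 of the pairs have a gap that is called in electronic energy: in the zero-point-corrected energy the order is kept in 257 of these, turned round in none and too close to call in 10; the count holds this pair too.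

As for a further pair of this class, the gap in electronic energy stands for the gap in the zero-point-corrected energy, give or take 0.4 kcal/mol in eight cases of ten; against a gap's 0.1 kcal/mol, a barrier's own median move is 2.5 kcal/mol: twice as much or more; these numbers leave aside how near the harmonic treatment comes to the truth.

With 0.4 kcal/mol, the move of this pair's gap lies within the 0.4 kcal/mol that eight of ten keep; the order of the two holds, with the 4-(methoxycarbonyl)phenyl member the lower in electronic energy as in the zero-point-corrected energy.

How often such an estimate holds was counted on some computed cases of the class; for further cases it may hold less often.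

The electronic barriers are better taken from ωB97M-V/def2-TZVP, which on the same geometries gives 42.5 kcal/mol for the cyclopentyl member and 38.7 kcal/mol for the 4-(methoxycarbonyl)phenyl member.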